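What has to be made and broken in `CCC[C:7]#[N+:5][CH-:4][C:2](C)=[CH2:1]>>CCC[C:7]1=[N:5][CH:4]=[C:2](C)[CH2:1]1`? C7-C1 forms and closes the ring, joining the carbon that carries the propyl group to the methylene end. C2-C1 drops to a single bond, and C4-C2 rises to a double bond. C7-N5 is drawn triple on the left and double on the right. The drawn skeleton loses no connection between its atoms. The product as drawn holds a five-membered ring with one nitrogen. The formal charges on N5 and C4 are gone on the right.

As drawn, from left to right, this step is a 1,5-electrocyclisation of a C-vinyl nitrile ylide.

A careful reader now asks what "the barrier" of this step refers to. What kind of energy is meant, counted from which zero, and from which method? One saddle point can carry several numbers, all correct, and each needs its terms stated.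

Unless something else is named, barriers are counted from the reactant at its lowest located minimum and given in electronic energy, in the gas phase, at ωB97M-V/def2-TZVP//B3LYP-D3(BJ)/def2-SVP. On those terms the step has an 11.4 kcal/mol barrier in electronic energy above the reactant at its lowest located minimum at ωB97M-V/def2-TZVP//B3LYP-D3(BJ)/def2-SVP in the gas phase.

Is that starting point the one to use? Counted another way, the step has a 10.2 kcal/mol barrier in electronic energy above the minimum at the reactant end of the path at ωB97M-V/def2-TZVP//B3LYP-D3(BJ)/def2-SVP in the gas phase.

What happens when the structures stay as they are and only the energy method changes? One set of structures, the saddle point and the minima on both sides as optimised at B3LYP-D3(BJ)/def2-SVP, gives a barrier in electronic energy above the reactant at its lowest located minimum in the gas phase of 14.1 kcal/mol at B3LYP-D3(BJ)/def2-SVP, 13.8 kcal/mol at M06-2X/6-311+G(d,p), 12.4 kcal/mol at ωB97X-D/6-311+G(d,p) and 11.4 kcal/mol at ωB97M-V/def2-TZVP.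

Each of these values has to be held against the one from the method that made the geometries. For one of them, from B3LYP-D3(BJ)/def2-SVP to M06-2X/6-311+G(d,p)//B3LYP-D3(BJ)/def2-SVP the barrier, counted from the reactant at its lowest located minimum, moves by 0.3 kcal/mol: the two values count as about the same; both barriers are in electronic energy in the gas phase. For another, from B3LYP-D3(BJ)/def2-SVP to ωB97X-D/6-311+G(d,p)//B3LYP-D3(BJ)/def2-SVP the barrier, counted from the reactant at its lowest located minimum, falls by 1.7 kcal/mol; both barriers are in electronic energy in the gas phase.

One question remains: where does the step lead once the ring has closed? The step has a reaction energy of -49.8 kcal/mol in electronic energy between the minima at the two ends of the path at ωB97M-V/def2-TZVP//B3LYP-D3(BJ)/def2-SVP in the gas phase. The calculation also yields a reaction energy of -41.4 kcal/mol in electronic energy between the minima at the two ends of the path at B3LYP-D3(BJ)/def2-SVP in the gas phase.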